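Let us start with what is drawn on the board. One partner is `[O-:8][N+:6]#[C:1]Cl`, a chain of three reacting atoms, C1, N6 and O8, with a chlorine on C1 and the formal charges on N6 and O8. The other is `O=C1[CH:2]=[C:5](Cl)CCC1`, a six-membered ring ketone whose double bond runs between C2 and C5. C2 carries a hydrogen and sits next to the carbonyl carbon. C5 carries a chlorine and a ring methylene group. Two bonds form, C1-C2 and O8-C5, and the reacting atoms make a ring of five atoms at the transition state. The product is `O=C1CCC[C@:5]2(Cl)[O:8][N:6]=[C:1](Cl)[C@H:2]12`, where the new ring shares C2 and C5 with the old one.

What would one say about the energies from the drawing alone? The forecaster reasoned that the chlorine on the dipole carbon should make that partner more reactive. It reasoned that the carbonyl would polarise the double bond in a way that suits the carbon end arriving at C2. Against this, the forecaster expected a cost for C5 becoming a quaternary carbon with chlorine and oxygen on it, and it expected a further cost for giving up the conjugation of the double bond with the ketone. For the reaction energy, the forecaster argued that trading pi bonds for two new sigma bonds should release a lot of energy, and that the same two costs would take some of it back.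

Now we need numbers, and a convention for them: unless something else is named, an energy here is an electronic energy at ωB97M-V/def2-TZVP on geometries from B3LYP-D3(BJ)/def2-SVP in the gas phase, and a barrier is counted from the separated molecules. For the saddle point the calculation finds a barrier of 8.2 kcal/mol in electronic energy above the separated molecules at ωB97M-V/def2-TZVP//B3LYP-D3(BJ)/def2-SVP in the gas phase. On that height, the blind forecast of 16.0 kcal/mol for the barrier in electronic energy above the separated molecules at ωB97M-V/def2-TZVP//B3LYP-D3(BJ)/def2-SVP in the gas phase came out 7.8 kcal/mol too high. Across the whole step we have a -57.3 kcal/mol reaction energy in electronic energy between the separate, relaxed molecules of the two sides at ωB97M-V/def2-TZVP//B3LYP-D3(BJ)/def2-SVP in the gas phase. The blind forecast of -40.0 kcal/mol for the reaction energy in electronic energy between the separate, relaxed molecules of the two sides at ωB97M-V/def2-TZVP//B3LYP-D3(BJ)/def2-SVP in the gas phase came out 17.3 kcal/mol too high.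

That is only one way of quoting the same saddle point, so we walk through the kinds of energy. Zero-point energy is the vibrational energy that a molecule keeps even in its lowest vibrational state. With it included, going from electronic energy to electronic energy with zero-point energy at B3LYP-D3(BJ)/def2-SVP in the gas phase moves the barrier, counted from the separated molecules, by 0.6 kcal/mol, which counts as about the same. Next comes the enthalpy, where we read a barrier of 8.0 kcal/mol in enthalpy above the separated molecules at ωB97M-V/def2-TZVP//B3LYP-D3(BJ)/def2-SVP in the gas phase. The step to free energy is a different matter: going from electronic energy to free energy (harmonic, 1 atm) at B3LYP-D3(BJ)/def2-SVP in the gas phase raises the barrier, counted from the separated molecules, by 14.0 kcal/mol. The result is a barrier of 22.3 kcal/mol in free energy (harmonic, 1 atm) above the separated molecules at ωB97M-V/def2-TZVP//B3LYP-D3(BJ)/def2-SVP in the gas phase. Treating the low modes after Grimme, the calculation gives a barrier of 21.7 kcal/mol in free energy (low modes after Grimme, 1 atm) above the separated molecules at ωB97M-V/def2-TZVP//B3LYP-D3(BJ)/def2-SVP in the gas phase. Finally we change the standard state and arrive at a barrier of 19.8 kcal/mol in free energy (low modes after Grimme, 1 M) above the separated molecules at ωB97M-V/def2-TZVP//B3LYP-D3(BJ)/def2-SVP in the gas phase.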